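Where on its path does the saddle point of the step `[BH3-:3][NH3+:4].COC[C:8](c1cc(F)cc(F)c1)=[O:5]>>[BH2:3][NH2:4].COC[C@H:8](c1cc(F)cc(F)c1)[OH:5]` lie, and how does that position stand among steps of the same class?

Two bonds have to be made, H4-O5 and H3-C8, and two have to be broken, H4-N4 and B3-H3. C8-O5 drops to a single bond. As drawn, from left to right, this step is a transfer of two hydrogens from an amine borane to a carbonyl group.

One partner is the amine borane `[BH3-:3][NH3+:4]`. Its boron atom B3 and its nitrogen atom N4 are joined to each other, and the drawing puts a formal negative charge on B3 and a formal positive charge on N4. B3 bears three hydrogens, and H3 is one of them. N4 also bears three hydrogens, and H4 is one of them. Beside each other and these hydrogens, B3 and N4 carry no further group.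

The other partner is the ketone `COC[C:8](=[O:5])c1cc(F)cc(F)c1`. Its carbonyl group is C8 double-bonded to O5, and C8 bears two carbon groups. One is a methoxymethyl group: a methylene carbon next to C8 that carries a methoxy group. The other is a phenyl ring joined directly to C8. That ring has six carbons and carries a fluorine atom at each of its two meta positions. In the ketone, O5 is bonded to C8 alone.

The step takes H3 from B3 to C8 and H4 from N4 to O5. On the product side stands `[BH2:3][NH2:4]`, in which B3 and N4 each keep two hydrogens and the formal charges are gone. Beside it stands the alcohol `COC[C@@H:8]([OH:5])c1cc(F)cc(F)c1`. Here C8 carries four different groups: the former H3, the hydroxyl group made of O5 and the former H4, the methoxymethyl group and the difluorophenyl ring. It is drawn as a stereocentre with one defined configuration. The methoxymethyl group and the ring with its two fluorines stand in the alcohol as they stand in the ketone. The four atoms that exchange the hydrogens are B3, N4, C8 and O5. How each of the four bonds named at the start has changed at the saddle point is the question to answer.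

A bond's progress is the share made of its change in Wiberg bond order from end to end of the path; the energies, electronic, in the gas phase, at B3LYP-D3(BJ)/def2-SVP, count from the complex of the two partners. The barrier comes to 13.6 kcal/mol, the reaction energy to -12.8 kcal/mol. The saddle point in numbers: H4-O5 1.35 Å (bond order 0.31), H3-C8 1.40 Å (bond order 0.41), H4-N4 1.16 Å (bond order 0.59) and B3-H3 1.37 Å (bond order 0.51). On the mean the four forming and breaking bonds have come 38% of their way at the saddle point; the 148 steps of its class computed alike show a median of 38%, eight of ten between 34% and 40%: this step lies inside that span. Halved at the median of their reaction energies, -16.1 kcal/mol, these steps show a median of 37% at the saddle points of the more downhill half and of 39% in the other half: in this class the bonds have come less far at the saddle points of the more downhill steps; this step is of the less downhill half. Three classes computed alike, in the order of their median reaction energies, each with that median and with the median of how far the bonds have come at its saddle points: a 1,3-dipolar cycloaddition of a sulfine (a thiocarbonyl oxide) to an alkene, 449 steps: -32.0 kcal/mol, 37%; this step's class, 148 steps: -16.1 kcal/mol, 38%; a sulfoxide syn elimination, 34 steps: +1.1 kcal/mol, 50%. Within 4 points of the median of this step's class: there lie eight of ten or more of its steps, and so much a next step of the class has to allow for; less far the more downhill that next step is. At the more reliable ωB97M-V/def2-TZVP the median reaction energy for the 1,3-dipolar cycloaddition of a sulfine to an alkene would be about -28 kcal/mol in place of -32.0 kcal/mol. At ωB97M-V/def2-TZVP the median reaction energy for the sulfoxide syn elimination would be about +10 kcal/mol in place of +1.1 kcal/mol.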